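Let us start from the structures on the board: `C/[CH:9]=[CH:1]/[CH:6]=[CH:4]/Cl.COC(=O)OC[CH:8]=[O:3]>>COC(=O)OC[C@H:8]1[C@@H:9](C)[CH:1]=[CH:6][C@@H:4](Cl)[O:3]1`. Partner A is `C/[CH:9]=[CH:1]/[CH:6]=[CH:4]/Cl`, which bears C1, C4, C6 and C9, and partner B is `COC(=O)OC[CH:8]=[O:3]`, which bears O3 and C8. We look at what sits on the reacting atoms. C9 carries a methyl group, and C4, at the other end of the chain of two double bonds, carries a chlorine atom. The two ends of partner A therefore differ. C8 is the aldehyde carbon, and it bears a methylene group that leads through oxygen to the methyl carbonate group. O3 is the aldehyde oxygen. As drawn, from left to right, this step is a hetero-Diels-Alder reaction of a diene with a heterodienophile.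

Two bonds form, C9-C8 and C4-O3, and they close a six-membered ring. In the product, C1-C6 rises to a double bond, C9-C1 and C6-C4 drop to single bonds, and C8-O3 drops to a single bond. This leaves us with some open questions. Which of the two new bonds has come further at the saddle point? How does the chain of partner A look there? Which way do electrons move? And how high is the climb?

The transition state is endo, its reacting atoms form a ring of six atoms, and it has a single imaginary frequency of 565i cm-1. The optimised structure has C9-C8 at 1.96 Å and C4-O3 at 2.08 Å at the transition state. The path ends with C9-C8 measuring 1.54 Å at the product end of the path and C4-O3 measuring 1.37 Å.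

Now we want a measure of progress for each bond. By bond order is meant the Wiberg bond order in the IAO basis, by charge the IAO charge, at B3LYP-D3(BJ)/def2-SVP. C9-C8 has covered 53% of the way to its product bond order at the transition state, and C4-O3 has covered 29% of the way to its product bond order. At the transition state, C9-C8 is further along than C4-O3. The vibration tells a related story: of the stretching of the two forming bonds in the imaginary mode, C9-C8 makes up 75%. On average the two forming bonds stand at 41% of their change in bond order at the transition state, and this is a central transition state. Along the chain we find a bond order of 1.43 for C1-C6 at the transition state, a bond order of 1.34 for C9-C1 and a bond order of 1.44 for C6-C4.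

Next come the electrons, and we begin with the frontier orbitals of the two separate partners. The gap from the HOMO of partner A to the LUMO of partner B at B3LYP-D3(BJ)/def2-SVP, 5.2 eV, is smaller than the gap from the HOMO of partner B to the LUMO of partner A at B3LYP-D3(BJ)/def2-SVP, 6.4 eV. Then we turn to the charges along the path. Partner A has given up 0.26 e of charge at the transition state. O3 carries -0.36 e on O3 at the reactant end of the path, and then -0.47 e on O3 at the transition state.

That leaves the energy, so we fix our convention. Energies are given in electronic energy at ωB97M-V/def2-TZVP//B3LYP-D3(BJ)/def2-SVP in the gas phase and a barrier is counted from the separated molecules, unless something else is named. The calculation gives a barrier of 22.7 kcal/mol at ωB97M-V/def2-TZVP//B3LYP-D3(BJ)/def2-SVP in the gas phase, in electronic energy, above the separated molecules. And where does the step end? For the whole step we arrive at a reaction energy of -28.9 kcal/mol at ωB97M-V/def2-TZVP//B3LYP-D3(BJ)/def2-SVP in the gas phase, in electronic energy, between the separate, relaxed molecules of the two sides.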